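On seeing the structures, the forecaster thought of a dipole adding across a double bond held in a three-membered ring. What has to be fixed before anything else is who the two molecules are: partner A is `O=[N+]([O-])c1ccc([C:3]#[N+:7][O-:8])cc1`, which bears C3, N7 and O8, and partner B is `[CH:2]1=[CH:9]C1`, which bears C2 and C9. As drawn, C3 carries the nitrophenyl ring and is tied to N7, and N7 is tied to O8. C9 and C2 are the two ends of the double bond in the small ring. C3-C9 forms and O8-C2 forms, so a five-membered ring closes in the product, `O=[N+]([O-])c1ccc(C2=NO[C@@H]3C[C@H]23)cc1`, fused to the three-membered one.

How high should the climb be? The forecaster reasoned that the double bond of the small ring would be unusually reactive, since the bending needed on the way was thought to be partly built in already. It reasoned further that the nitrophenyl group should pull the empty orbital of the dipole down and so ease its interaction with the alkene. The barrier was expected to lie below that of a simple alkene.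

How long should the two new bonds be at the saddle point? The forecaster argued that the carbon-carbon contact would be the tighter of the two and that the carbon-oxygen contact would be the longer. It thought that any unevenness should come from the dipole alone, because the two alkene carbons would count as equivalent.

Where on the path should the saddle point sit? The forecaster expected a large release of energy from two new sigma bonds and from turning the ring's double bond into a single one, so the transition state should come early, with both new bonds still long.

Now to what the calculation holds, starting with geometry. How close has C3 come to C9? The optimised saddle point has C3-C9 at 2.29 Å at the transition state, against C3-C9 at 1.49 Å at the product end of the path. On that distance, the blind forecast of 2.20 Å for C3-C9 at the transition state came out 0.09 Å too short, which counts as a hit. What of the oxygen end? There the structure shows O8-C2 at 2.44 Å, against O8-C2 at 1.41 Å at the product end of the path. The blind forecast of 2.40 Å for O8-C2 at the transition state came out 0.04 Å too short, which counts as a hit.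

A length alone does not say how much bonding there is, and for that a definition is needed: charges are IAO charges and bond orders are Wiberg bond orders in the IAO basis, at B3LYP-D3(BJ)/def2-SVP. With it, C3-C9 has made 22% of its change in bond order at the transition state, and O8-C2 has made 17% of its change in bond order. Over both contacts, the two forming bonds have made 20% of their change in bond order on average. As to the course of the changes, along the path the bonds change in one stage. That brings the place of the saddle point into question: the blind forecast that the transition state would be early holds: the saddle point is early.

What do the orbitals of the two molecules say about their pairing? In the calculation the gap from the HOMO of partner B to the LUMO of partner A at B3LYP-D3(BJ)/def2-SVP, 3.8 eV, is smaller than the gap from the HOMO of partner A to the LUMO of partner B at B3LYP-D3(BJ)/def2-SVP, 7.3 eV. How much charge has passed between them at the saddle point? The analysis leaves a net charge of -0.01 e on partner A at the transition state and a net charge of 0.01 e on partner B at the transition state.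

Energies need a convention before any is quoted: what follows is electronic energy at ωB97M-V/def2-TZVP on geometries from B3LYP-D3(BJ)/def2-SVP in the gas phase wherever nothing else is named, with each barrier counted from the separated molecules. What does reaching the saddle-point shapes cost each molecule, and what comes back from their contact? At the geometry level, the 12.8 kcal/mol of electronic energy to distort partner A, the 3.6 kcal/mol of electronic energy to distort partner B and the electronic interaction energy of -11.4 kcal/mol between them add up to the barrier of 5.0 kcal/mol in electronic energy above the separated molecules at B3LYP-D3(BJ)/def2-SVP in the gas phase. How much energy is set free over the whole step? The product side stands at a -77.1 kcal/mol reaction energy in electronic energy between the separate, relaxed molecules of the two sides at ωB97M-V/def2-TZVP//B3LYP-D3(BJ)/def2-SVP in the gas phase. The remaining question is the height of the climb itself, and the computed answer is a barrier in electronic energy above the separated molecules at ωB97M-V/def2-TZVP//B3LYP-D3(BJ)/def2-SVP in the gas phase that comes to 9.0 kcal/mol. Against this number, the blind forecast of 8.0 kcal/mol for the barrier in electronic energy above the separated molecules at ωB97M-V/def2-TZVP//B3LYP-D3(BJ)/def2-SVP in the gas phase came out 1.0 kcal/mol too low, which counts as a hit.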